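`CC(=O)N(C)[C:6]1=[CH:1][CH:5]=[CH:3][C@H:7]1[SiH:2](C)C`

I start with the drawing. The ring has five carbon atoms. Going round it I meet C6, C1, C5, C3 and C7. The structure is `CC(=O)N(C)[C:6]1=[CH:1][CH:5]=[CH:3][C@H:7]1[SiH:2](C)C`. C7 is the one ring carbon with four single bonds, and it carries one hydrogen and the dimethylsilyl group through Si2. C6 and C3 are its two ring neighbours. C6 carries an amide nitrogen, and that nitrogen also bears a methyl group and an acetyl group. C3 carries a hydrogen and nothing else. So the silicon has two neighbouring carbons to move to, and that is the fork.

Path 1 sends it to C3. I write it out: `CC(=O)N(C)[C:6]1=[CH:1][CH:5]=[CH:3][C@H:7]1[SiH:2](C)C>>CC(=O)N(C)[C:6]1=[CH:7][C@H:3]([SiH:2](C)C)[CH:5]=[CH:1]1`. Si2-C3 forms and Si2-C7 breaks. C7-C6 rises to a double bond. C5-C1 rises to a double bond. C3-C5 drops to a single bond. C1-C6 drops to a single bond.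

Path 2 sends it to C6. I write that out too: `CC(=O)N(C)[C:6]1=[CH:1][CH:5]=[CH:3][C@H:7]1[SiH:2](C)C>>CC(=O)N(C)[C@:6]1([SiH:2](C)C)[CH:1]=[CH:5][CH:3]=[CH:7]1`. Si2-C6 forms and Si2-C7 breaks. C7-C3 rises to a double bond. C1-C5 rises to a double bond. C6-C1 drops to a single bond. C5-C3 drops to a single bond.

Now I take what one would expect from these structures alone. The forecaster reasoned that silicon arriving at C6 would meet a carbon that already bears a substituent. It reasoned that the product of path 2 would hold the silicon and the amide nitrogen on one quaternary carbon. The forecaster expected the transition state to feel that closeness already. The forecaster argued that C6 would have to turn tetrahedral on path 2 and lose its conjugation with the nitrogen lone pair. The forecaster thought that path 1 would keep that conjugation throughout. The forecaster expected that path 1 would have the lower barrier. The forecaster judged that the two barriers would stand clearly apart, and it guessed a definite size for that gap.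

Energies enter here. The level is ωB97M-V/def2-TZVP//B3LYP-D3(BJ)/def2-SVP in the gas phase and the energies are given in electronic energy, unless something else is named; a barrier is counted from the reactant at its lowest located minimum. The order of the two barriers comes next. The blind forecast that path 1 would have the lower barrier holds: the barrier in electronic energy above the reactant at its lowest located minimum at ωB97M-V/def2-TZVP//B3LYP-D3(BJ)/def2-SVP in the gas phase on path 1, 14.2 kcal/mol, is lower than that on path 2, 15.3 kcal/mol. Then the size of the gap between them: the blind forecast of 4.0 kcal/mol for the gap by which path 1 would lie below the other, both barriers taken in electronic energy above the reactant at its lowest located minimum at ωB97M-V/def2-TZVP//B3LYP-D3(BJ)/def2-SVP in the gas phase, came out 2.9 kcal/mol too large.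

I write the gap itself down. The barrier in electronic energy above the reactant at its lowest located minimum at ωB97M-V/def2-TZVP//B3LYP-D3(BJ)/def2-SVP in the gas phase of path 2 lies 1.1 kcal/mol above that of path 1. Now I commit. Path 1 is favoured over path 2, of the paths computed.

I look at the products too. The reaction energy in electronic energy between the separate, relaxed molecules of the two sides at ωB97M-V/def2-TZVP//B3LYP-D3(BJ)/def2-SVP in the gas phase on path 1, 1.8 kcal/mol, is lower than that on path 2, 5.9 kcal/mol. One further pair of barriers belongs beside these. The barrier in electronic energy above the reactant at its lowest located minimum at B3LYP-D3(BJ)/def2-SVP in the gas phase on path 1, 15.7 kcal/mol, is lower than that on path 2, 17.1 kcal/mol.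

I have the heights. I still lack the shape of each saddle point. The bond orders are of Wiberg's kind, in the IAO basis, at B3LYP-D3(BJ)/def2-SVP.

Path 1 comes up for inspection now. It shows lengths of 2.18 Å for Si2-C3 and 2.17 Å for Si2-C7 at the transition state of path 1. Si2-C3 has covered 48% of the way to its product bond order, and Si2-C7 has covered 50% of the way to its product bond order. I note the balance. At the transition state of path 1, Si2-C7 and Si2-C3 are about equally far along. I place it on the path. The transition state of path 1 is central.

I turn to path 2. It shows lengths of 2.19 Å for Si2-C6 and 2.30 Å for Si2-C7 at the transition state of path 2. Si2-C6 has covered 58% of the way to its product bond order, and Si2-C7 has covered 63% of the way to its product bond order. I place this one as well. The transition state of path 2 is late.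

Si2-C7 is the bond both paths break. I set the two paths side by side on it. Si2-C7 at the transition state of path 2, 2.30 Å, is longer than that bond at the transition state of path 1, 2.17 Å. Its share of change comes next. The share of its change in bond order that Si2-C7 has made at the transition state of path 1, 50%, is smaller than that at the transition state of path 2, 63%.

Does the barrier go along with the Si2-C7 distance at the transition state?

In this pair the lower barrier in electronic energy above the reactant at its lowest located minimum at ωB97M-V/def2-TZVP//B3LYP-D3(BJ)/def2-SVP in the gas phase goes with the shorter Si2-C7 distance at the transition state.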